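`[H]/N=[C:9](\OC/[C:4](C)=[N:8]/[H])[CH3:6]`

Four atoms make the ring to watch here: C4, N8, C9 and C6, in that order around it. The reaction as drawn: `[H]/N=[C:9](\OC/[C:4](C)=[N:8]/[H])[CH3:6]>>[H]/N=[C:9]1/OC[C:4](C)([CH3:6])[NH:8]1`.

Reading the reactant along its chain: C9 carries the methyl carbon C6, a double bond to an imine nitrogen, and an oxygen. That oxygen leads through a methylene carbon to C4, which carries a methyl group of its own and a double bond to N8. In the product C6 sits on C4, so C4 bears two methyl groups. N8 is bonded to C9, and C9 keeps its double bond to the other nitrogen. The drawn product has a five-membered ring: C9, the oxygen, the methylene carbon, C4 and N8.

Going around the four-atom ring, each side has a job. C6-C4 forms. C9-N8 forms. C6-C9 breaks. C4-N8 drops to a single bond. Open for now: the timing of these bonds, and the height of the climb.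

One note on conventions: energies are given in electronic energy at B3LYP-D3(BJ)/def2-SVP in the gas phase, unless something else is named, and a barrier is counted from the minimum at the reactant end of the path. Likewise, the charges are IAO charges and the bond orders are of Wiberg's kind, in the IAO basis.

Now the three distances to keep an eye on: C6-C4, C9-N8 and C6-C9. 2% into the stretch of the path in which the bonds change, the electronic energy at B3LYP-D3(BJ)/def2-SVP in the gas phase stands at 30.4 kcal/mol above the minimum at the reactant end of the path; C6-C4 is 2.75 Å long (bond order 0.00), C9-N8 is 2.04 Å long (0.17), C6-C9 is 1.53 Å long (0.98).

Where does the transition state lie? The transition state lies at 51% of the stretch of the path in which the bonds change.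

How far have the three forming and breaking bonds come at that point? The three forming and breaking bonds have made 48% of their change in bond order at the transition state, on average: by that measure (under 40% early, over 60% late) it is central; where it lies on the way, in per cent of the stretch, is another measure.

How high is it? The calculation has an 89.7 kcal/mol barrier in electronic energy above the minimum at the reactant end of the path at B3LYP-D3(BJ)/def2-SVP in the gas phase. Beside it stands a 92.2 kcal/mol barrier in electronic energy above the minimum at the reactant end of the path at ωB97M-V/def2-TZVP//B3LYP-D3(BJ)/def2-SVP in the gas phase.

Do the bonds change together or one after the other? Along the path C9-N8 changes before C6-C4, and along the path C6-C9 lags behind C9-N8. Along the path the bonds change in one stage.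

Of the two new bonds, C6-C4 and C9-N8, which has come further at the transition state? At the transition state, C6-C4 is less advanced than C9-N8. And how does C9-N8 stand against the breaking C6-C9? C9-N8 is further along than C6-C9 at the transition state.

Now C6-C4, C9-N8 and C6-C9 once more, at the transition state itself. 51% into the stretch of the path in which the bonds change, the electronic energy at B3LYP-D3(BJ)/def2-SVP in the gas phase stands at 89.7 kcal/mol above the minimum at the reactant end of the path; C6-C4 is 2.50 Å long (bond order 0.19), C9-N8 is 1.52 Å long (0.83), C6-C9 is 2.00 Å long (0.50).

At 51% of that stretch the path is not yet at its end: the energy there lies 107.9 kcal/mol above the minimum at the product end of the path. For the whole step the calculation gives a reaction energy of -18.2 kcal/mol in electronic energy between the minima at the two ends of the path at B3LYP-D3(BJ)/def2-SVP in the gas phase.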